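`C1N[C:9](=[O:8])[N:6]2[C@@H]1[CH2:4]2`

Two bonds carry the step as drawn: C4-H4 breaks and O8-H4 forms. In the reactant `C1N[C:9](=[O:8])[N:6]2[C@@H]1[CH2:4]2` the atom C4 is a methylene carbon of a three-membered ring that also holds N6, and N6 is bonded to the carbonyl carbon C9, which bears O8. H4 thus travels from a ring carbon to the carbonyl oxygen across the atoms C4, N6 and C9. In the product `C1N[C:9]([OH:8])=[N+:6]2[C@@H]1[CH-:4]2` the oxygen O8 has become a hydroxyl oxygen, C4 is drawn with a negative formal charge and N6 with a positive one. The drawn structures show two further changes. O8-C9 drops to a single bond. C9-N6 rises to a double bond. At the saddle point the reacting atoms H4, C4, N6, C9 and O8 form a ring of five atoms.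

How high does the barrier of such a hydrogen shift stand, and how much does the number move when the level of theory is changed? For the energies a convention is needed: the level is B3LYP-D3(BJ)/def2-SVP in the gas phase and the energies are given in electronic energy, unless something else is named; a barrier is counted from the minimum at the reactant end of the path. The saddle point and the minima on both sides of it were optimised at that level, and every other level enters as a single point on those geometries.

The shifts come before the barriers. The dispersion term is taken by itself: at B3LYP-D3(BJ)/def2-SVP, in electronic energy, the D3(BJ) dispersion term moves the barrier, counted from the minimum at the reactant end of the path, by 0.8 kcal/mol, which counts as about the same. Next comes the step to another functional and basis set, for which the calculation gives a shift as follows: in electronic energy in the gas phase, the change from B3LYP-D3(BJ)/def2-SVP to M06-2X/def2-TZVP//B3LYP-D3(BJ)/def2-SVP moves the barrier, counted from the minimum at the reactant end of the path, by 0.6 kcal/mol, which counts as about the same. For the remaining level the calculation shows that in electronic energy in the gas phase, the change from B3LYP-D3(BJ)/def2-SVP to ωB97M-V/def2-TZVP//B3LYP-D3(BJ)/def2-SVP lowers the barrier, counted from the minimum at the reactant end of the path, by 2.4 kcal/mol.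

What are the barriers themselves? According to the calculation, on the geometries optimised at B3LYP-D3(BJ)/def2-SVP, the saddle point's and those of the minima on both sides, the barrier in electronic energy above the minimum at the reactant end of the path in the gas phase comes to 122.7 kcal/mol at B3LYP-D3(BJ)/def2-SVP, 123.4 kcal/mol at B3LYP/def2-SVP, 122.0 kcal/mol at M06-2X/def2-TZVP and 120.2 kcal/mol at ωB97M-V/def2-TZVP.

What does the step cost between its two end points? At the geometry's own level the calculation gives a reaction energy of 75.9 kcal/mol in electronic energy between the minima at the two ends of the path at B3LYP-D3(BJ)/def2-SVP in the gas phase. With the dispersion term left out it gives a reaction energy of 76.0 kcal/mol in electronic energy between the minima at the two ends of the path at B3LYP/def2-SVP//B3LYP-D3(BJ)/def2-SVP in the gas phase. The third level yields a reaction energy of 74.2 kcal/mol in electronic energy between the minima at the two ends of the path at M06-2X/def2-TZVP//B3LYP-D3(BJ)/def2-SVP in the gas phase. The fourth level yields a reaction energy of 72.5 kcal/mol in electronic energy between the minima at the two ends of the path at ωB97M-V/def2-TZVP//B3LYP-D3(BJ)/def2-SVP in the gas phase.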